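Bonds to sort out in `COB(OC)[C@@H]1[C@@H](C)[C@H:5]2[CH:4]=[CH:9][C@@H:2]1[C:8](=O)[O:7]2>>O=[C:8]=[O:7].COB(OC)[C@@H]1[C@@H](C)[CH:5]=[CH:4][CH:9]=[CH:2]1`: C2-C8 and C5-O7 have to break, and what gets made is a pair of ring double bonds, C2-C9 and C4-C5, plus a second carbon-oxygen double bond at C8. The step drawn here, read from left to right, is a retro-Diels-Alder loss of carbon dioxide from the bicyclic adduct of a 2-pyrone and an alkene.

Reactant first, from the drawing. C2 and C5 are the bridgeheads, each with one hydrogen, and three two-atom bridges run between them. One bridge is the alkene C9-C4, with one hydrogen on each carbon. Another is the lactone link: C8 carries the carbonyl oxygen, is bonded to C2, and reaches C5 through O7. The third is a pair of saturated carbons, each with one hydrogen. The one bonded to C2 bears a boron atom with two methoxy groups on it, and the one bonded to C5 bears a methyl group. Note for later: C2, C9, C4, C5 and the two saturated carbons make up the six-membered carbocycle, and the lactone link spans it.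

Now the products. The lactone bridge comes away whole as carbon dioxide, `O=[C:8]=[O:7]`, with O7-C8 rising to a double bond. The carbocycle stays behind as the cyclohexadiene `COB(OC)[C@H]1[CH:2]=[CH:9][CH:4]=[CH:5][C@@H]1C`. In it C9-C4 has dropped to a single bond between the two new double bonds, and C2 and C5 are now alkene carbons bearing one hydrogen each.

Barriers from the reactant at its lowest located minimum, in electronic energy, in the gas phase, on geometries optimised at B3LYP-D3(BJ)/def2-SVP. This step's barrier reads 38.5 kcal/mol at M06-2X/def2-TZVP and 38.1 kcal/mol at ωB97M-V/def2-TZVP, a move by -0.4 kcal/mol. For that change the class's median is -0.5 kcal/mol over 244 steps computed alike; eight of ten lie between -0.7 kcal/mol and -0.2 kcal/mol; this step lies inside that span. For a next step computed alike expect the barrier at ωB97M-V/def2-TZVP within 0.3 kcal/mol of its barrier at M06-2X/def2-TZVP plus the class's median: it held in eight of ten or more of these steps. With nothing added this step's barriers at M06-2X/def2-TZVP and at ωB97M-V/def2-TZVP lie 0.4 kcal/mol apart; once the median is added the distance is 0.1 kcal/mol (the sum: 38.0 kcal/mol): within the allowance. This step is one of the 244 steps counted.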